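`[H]/N=N\[C:2](=O)[NH:5][CH3:4]`

How high is the barrier of the fragmentation below, and by how much does that number differ from level to level at one saddle point?

The reactant has a carbonyl carbon, C2, which carries its oxygen, a nitrogen-nitrogen double bond unit with a hydrogen at its far end, and the nitrogen N5. N5 bears one hydrogen and a methyl group. The carbon of that methyl group is C4, and H4 is one of its three hydrogens. The reaction as drawn is `[H]/N=N\[C:2](=O)[NH:5][CH3:4]>>[NH:5]=[CH2:4].[H]/N=N\[CH:2]=O`. Reading the two sides against each other, H4 passes from C4 to C2. C2-H4 forms, C4-H4 breaks, N5-C2 breaks, and C4-N5 rises to a double bond. So one molecule becomes two: `[CH2:4]=[NH:5]` and `[H]/N=N\[CH:2]=O`. The carbonyl carbon stays with the nitrogen-nitrogen unit. At the saddle point the reacting atoms H4, C2, N5 and C4 form a ring of four atoms.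

The saddle point and the minima on both sides were optimised at B3LYP-D3(BJ)/def2-SVP. Every other level here is a single point on those geometries. What does it take to reach this saddle point, how far does that figure differ between levels, and what separates the two ends of the path?

For the numbers that come now, the level is B3LYP-D3(BJ)/def2-SVP in the gas phase and the energies are given in electronic energy, unless something else is named; a barrier is counted from the minimum at the reactant end of the path. The first single-point level is B3LYP/def2-SVP. In electronic energy in the gas phase, the change from B3LYP-D3(BJ)/def2-SVP to B3LYP/def2-SVP//B3LYP-D3(BJ)/def2-SVP moves the barrier, counted from the minimum at the reactant end of the path, by 0.4 kcal/mol, which counts as about the same. The two remaining levels share one basis set. For M06-2X/def2-TZVP, in electronic energy in the gas phase, the change from B3LYP-D3(BJ)/def2-SVP to M06-2X/def2-TZVP//B3LYP-D3(BJ)/def2-SVP moves the barrier, counted from the minimum at the reactant end of the path, by 0.5 kcal/mol, which counts as about the same. For ωB97M-V/def2-TZVP, in electronic energy in the gas phase, the change from B3LYP-D3(BJ)/def2-SVP to ωB97M-V/def2-TZVP//B3LYP-D3(BJ)/def2-SVP moves the barrier, counted from the minimum at the reactant end of the path, by 0.6 kcal/mol, which counts as about the same.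

That leaves the height of the barrier itself, taken in the same order of levels. In the calculation, with the saddle point and the minima on both sides kept as optimised at B3LYP-D3(BJ)/def2-SVP, the barrier in electronic energy above the minimum at the reactant end of the path in the gas phase comes to 96.3 kcal/mol at B3LYP-D3(BJ)/def2-SVP, 96.6 kcal/mol at B3LYP/def2-SVP, 95.7 kcal/mol at M06-2X/def2-TZVP and 95.6 kcal/mol at ωB97M-V/def2-TZVP.

Now the reaction energies, again beginning at the geometry's own level. The step carries a 42.4 kcal/mol reaction energy in electronic energy between the minima at the two ends of the path at B3LYP-D3(BJ)/def2-SVP in the gas phase. The first single point yields a 42.1 kcal/mol reaction energy in electronic energy between the minima at the two ends of the path at B3LYP/def2-SVP//B3LYP-D3(BJ)/def2-SVP in the gas phase. The second gives a 40.2 kcal/mol reaction energy in electronic energy between the minima at the two ends of the path at M06-2X/def2-TZVP//B3LYP-D3(BJ)/def2-SVP in the gas phase. The third comes out with a 39.3 kcal/mol reaction energy in electronic energy between the minima at the two ends of the path at ωB97M-V/def2-TZVP//B3LYP-D3(BJ)/def2-SVP in the gas phase.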